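Take the bonds that have to be made and broken, and name them by their labels, in this reaction: `[CH:8]#[N+:4][NH-:1].C[C@@H](C(F)(F)F)[CH:6]=[O:5]>>C[C@@H](C(F)(F)F)[C@@H:6]1[NH:1][N:4]=[CH:8][O:5]1`. The step drawn here, read from left to right, is a 1,3-dipolar cycloaddition of a nitrile imine to a carbonyl group. Which bonds have to be made? C8-O5 forms and N1-C6 forms. Which have to break? The drawing breaks none: C8-N4 is triple on the left and double on the right, and O5-C6 drops to a single bond. What are you looking at in each molecule? The nitrile imine is a chain of three heavy atoms: C8 with one hydrogen, N4 with the formal positive charge, and N1 with one hydrogen and the formal negative charge. The aldehyde has C6 double-bonded to O5, with one hydrogen on C6. And what else sits on C6? A carbon bearing a methyl group, a trifluoromethyl group and a hydrogen, drawn as a stereocentre. In the product the formal charges are gone, and C6, N1, N4, C8 and O5 make a five-membered ring, with C6 drawn as a new stereocentre. Every barrier is taken from the separated molecules; the level is B3LYP-D3(BJ)/def2-SVP throughout, and the kind of energy is electronic; every structure stays as optimised in the gas phase; a solvent model changes the energy alone. This step's barrier stands at 3.1 kcal/mol in the gas phase and at 4.5 kcal/mol in a conductor-like polarizable continuum model of toluene: a change of +1.4 kcal/mol. Taking the 54 counted steps of the class together, a median shift of +1.6 kcal/mol is found, and a span of +1.0 kcal/mol to +2.1 kcal/mol for eight of ten; this step, itself counted, lies within that span. Turning to a further step of this class, the barrier in the gas phase plus 1.6 kcal/mol serves as the estimate of the one in the conductor-like model of toluene; the margin on that is 0.6 kcal/mol (so far does the span reach from its median); what the margin covers is the shift's spread among the counted steps, not a model's error. On the present step 3.1 kcal/mol plus 1.6 kcal/mol comes out at 4.7 kcal/mol, and the calculation in the conductor-like model of toluene has 4.5 kcal/mol, and that leaves 0.2 kcal/mol, inside the margin; had nothing been added, 1.4 kcal/mol would lie between the two.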